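The bond changes of `C[C:4]1=[CH:9][CH2:6][CH:2]=[C:7](c2ncco2)[CH2:3]1>>C[c:4]1[cH:9][cH:6][cH:2][c:7](-c2ncco2)[cH:3]1.[H][H]` are these: H6-H3 forms, and C6-H6 and C3-H3 break. As drawn, from left to right, this step is a loss of dihydrogen from a cyclohexa-1,4-diene to an arene. The reactant `C[C:4]1=[CH:9][CH2:6][CH:2]=[C:7](c2ncco2)[CH2:3]1` holds a six-membered carbon ring with the atoms in the sequence C4, C9, C6, C2, C7, C3. Its two double bonds are C9-C4 and C7-C2, and the methylene carbons C6 and C3 stand across the ring from each other between them. C6 carries H6 and a second hydrogen; C3 carries H3 and a second hydrogen. A methyl group stands on C4, and an oxazole ring, joined through its carbon between oxygen and nitrogen, stands on C7, so C3 lies between the two substituted carbons. One product is dihydrogen `[H][H]`. The other product is the arene `C[c:4]1[cH:9][cH:6][cH:2][c:7](-c2ncco2)[cH:3]1`, in which C6-C9, C6-C2, C4-C3 and C3-C7 gain double-bond character, while C9-C4 and C7-C2 become arene ring bonds. A solvent model enters by single points alone, on the geometries optimised in the gas phase; as its zero a barrier has the reactant at its lowest located minimum; barriers are told in electronic energy, at B3LYP-D3(BJ)/def2-SVP. The barrier of this step is 47.3 kcal/mol in the gas phase, 47.1 kcal/mol in a conductor-like polarizable continuum model of acetonitrile, a shift of -0.2 kcal/mol with the change of medium. Among the steps counted for the class, 117 in all, the shifts centre on a median of -0.3 kcal/mol, with eight of ten inside -0.5 kcal/mol to -0.1 kcal/mol; this step belongs to those counted and lies within that span. When a further step of the class is taken up, the barrier in the conductor-like model of acetonitrile is estimated as the one in the gas phase less 0.3 kcal/mol, the margin being 0.2 kcal/mol, the span's greatest distance from the median; the margin speaks of the shift alone and leaves open whether the continuum model is right; with 0.2 kcal/mol of margin on 0.3 kcal/mol, eight cases of ten share the sign of the shift, while its size runs from -0.5 kcal/mol to -0.1 kcal/mol. With this step's own numbers the rule reads 47.3 kcal/mol less 0.3 kcal/mol, or 47.0 kcal/mol, while the conductor-like model of acetonitrile gives 47.1 kcal/mol, and that leaves 0.1 kcal/mol, inside the margin; with nothing taken off the gap would be 0.2 kcal/mol.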